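Look at what sits on the reacting atoms in `F[C:1]([CH:4]=[CH2:3])=[CH2:6].C=CC(=O)[CH:7]=[CH2:8]>>C=CC(=O)[C@H:7]1[CH2:6][C:1](F)=[CH:4][CH2:3][CH2:8]1`: a fluorine on C1 of one molecule, a carbonyl group on C7 of the other. As drawn, from left to right, this step is a Diels-Alder reaction. The diene `[CH2:3]=[CH:4][C:1](=[CH2:6])F` is a chain of four carbons in the order C6, C1, C4, C3, with the double bonds C1-C6 and C3-C4 at its two ends and the single bond C4-C1 in the middle. C6 and C3, the two ends, are bare methylenes. The fluorine stands on the inner carbon C1, next to C6, and the other inner carbon, C4, carries a hydrogen. The partner `C=CC(=O)[CH:7]=[CH2:8]` is a ketone with a vinyl group on each side of its carbonyl carbon. The vinyl group that reacts is made of C7 and C8: C7 is joined to the carbonyl carbon and bears one hydrogen, and C8 is a bare methylene at the outer end. The carbonyl group and the other vinyl group stay as drawn. C3-C8 forms, joining the diene end beyond C4 to the methylene of the vinyl group. C6-C7 forms, joining the diene end beside the fluorine-bearing carbon to the carbon on the carbonyl group. C1-C6, C3-C4 and C8-C7 each drop to a single bond, and C4-C1 rises to a double bond. At the transition state the reacting atoms form a ring of six atoms, and its shape is exo, with the ketone's carbonyl group s-cis to the reacting double bond C8-C7. The product `C=CC(=O)[C@@H:7]1[CH2:8][CH2:3][CH:4]=[C:1](F)[CH2:6]1` has a new six-membered carbon ring whose one double bond is C4-C1. C1 bears the fluorine on that double bond, C7 bears the side chain with the carbonyl and the unreacted vinyl group, and C3, C6 and C8 are ring methylenes. Geometries from B3LYP-D3(BJ)/def2-SVP; on them electronic energies in the gas phase, barriers from the separated molecules. The barrier of this step: 18.8 kcal/mol at B3LYP/def2-SVP; 10.1 kcal/mol at B3LYP-D3(BJ)/def2-SVP; the move, -8.7 kcal/mol. The class's own record, 3,831 steps computed alike: a median move of -10.5 kcal/mol, eight of ten from -12.3 kcal/mol to -9.0 kcal/mol: this step lies over the upper end of that span. For a next step of this class computed alike: add the class's median to the barrier at B3LYP/def2-SVP and allow for 1.8 kcal/mol: so near the sum came to the barrier at B3LYP-D3(BJ)/def2-SVP in eight of ten or more of these steps. This step's own sum, 8.3 kcal/mol, misses its barrier at B3LYP-D3(BJ)/def2-SVP by 1.8 kcal/mol: within the allowance.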